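The bonds to be made and broken stand in the drawing `C/[N:4]=[C:3](\C(F)(F)F)[O:9][c:7]1cccc(C(=O)C(F)(F)F)c1>>C[N:4]([C:3](C(F)(F)F)=[O:9])[c:7]1cccc(C(=O)C(F)(F)F)c1`: C7-N4 forms and C7-O9 breaks. As drawn, from left to right, this step is a Chapman rearrangement. C7 is the ring carbon that carries oxygen in the reactant and nitrogen in the product, and the trifluoroacetyl group stands meta to it on both sides of the arrow, untouched. In the reactant, O9 is the single-bonded link between C3 and the ring, while N4 carries a methyl group and a double bond to C3. C3 keeps its trifluoromethyl group on both sides. O9 and N4 are both bonded to C3, so the ring carbon passes between two neighbours of one and the same atom. In the product, O9-C3 rises to a double bond and C3-N4 drops to a single bond, and N4 carries the methyl group, C3 and the ring.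

The saddle point of this shift and the minima on both sides were optimised at B3LYP-D3(BJ)/def2-SVP in the gas phase; each other level below is a single point on those structures. The drawing gives the atoms and their bonds, and the heights of the path come from the calculation alone. How high is this saddle point above the reactant? How far do that number and the reaction energy differ from one level to the next?

Unless something else is named, barriers are counted from the reactant at its lowest located minimum and given in electronic energy, in the gas phase, at B3LYP-D3(BJ)/def2-SVP. The passage of C7 from O9 to N4 faces a barrier that comes to 43.1 kcal/mol above the reactant at its lowest located minimum, in electronic energy at B3LYP-D3(BJ)/def2-SVP in the gas phase. The step as a whole carries a -20.4 kcal/mol reaction energy between the reactant and the product, each at its lowest located minimum, in electronic energy at B3LYP-D3(BJ)/def2-SVP in the gas phase.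

The dispersion term is the first thing to be left out, and the basis set stays; the calculation then returns a barrier that comes to 43.1 kcal/mol above the reactant at its lowest located minimum, in electronic energy at B3LYP/def2-SVP//B3LYP-D3(BJ)/def2-SVP in the gas phase. For the whole step this comes with a -18.3 kcal/mol reaction energy between the reactant and the product, each at its lowest located minimum, in electronic energy at B3LYP/def2-SVP//B3LYP-D3(BJ)/def2-SVP in the gas phase. At B3LYP-D3(BJ)/def2-SVP, in electronic energy, the D3(BJ) dispersion term moves the barrier, counted from the reactant at its lowest located minimum, by 0.0 kcal/mol: the two values count as about the same.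

Next the dispersion term is back in place and the basis set is exchanged, which gives a barrier that comes to 42.5 kcal/mol above the reactant at its lowest located minimum, in electronic energy at B3LYP-D3(BJ)/6-31G(d)//B3LYP-D3(BJ)/def2-SVP in the gas phase. The two ends of the step are then separated by a -19.6 kcal/mol reaction energy between the reactant and the product, each at its lowest located minimum, in electronic energy at B3LYP-D3(BJ)/6-31G(d)//B3LYP-D3(BJ)/def2-SVP in the gas phase. Going from B3LYP-D3(BJ)/def2-SVP to B3LYP-D3(BJ)/6-31G(d)//B3LYP-D3(BJ)/def2-SVP, in electronic energy in the gas phase, moves the barrier, counted from the reactant at its lowest located minimum, by 0.6 kcal/mol: the two values count as about the same.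

Functional and basis set both differ at the last level, which gives a barrier that comes to 42.8 kcal/mol above the reactant at its lowest located minimum, in electronic energy at ωB97X-D/6-311+G(d,p)//B3LYP-D3(BJ)/def2-SVP in the gas phase. The two ends of the step now stand at a -22.7 kcal/mol reaction energy between the reactant and the product, each at its lowest located minimum, in electronic energy at ωB97X-D/6-311+G(d,p)//B3LYP-D3(BJ)/def2-SVP in the gas phase. Going from B3LYP-D3(BJ)/def2-SVP to ωB97X-D/6-311+G(d,p)//B3LYP-D3(BJ)/def2-SVP, in electronic energy in the gas phase, moves the barrier, counted from the reactant at its lowest located minimum, by 0.3 kcal/mol: the two values count as about the same.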